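`CS(=O)(=O)[N:2]=[N+:4]=[N-:7].CO[C:3]#[C:6]C`

What happens to the barrier of this azide addition when the ethyl group on C3 is replaced by a methoxy group?

Let us begin with the drawings and take them slowly. The methoxy member is `CS(=O)(=O)[N:2]=[N+:4]=[N-:7].CO[C:3]#[C:6]C>>CO[c:3]1[n:2](S(C)(=O)=O)[n:4][n:7][c:6]1C`. The ethyl member is `CS(=O)(=O)[N:2]=[N+:4]=[N-:7].CC[C:3]#[C:6]C>>CC[c:3]1[n:2](S(C)(=O)=O)[n:4][n:7][c:6]1C`. In both, the azide nitrogen N2 carries a sulfonyl group, and the alkyne carbon C6 carries a methyl group. Only the group on C3 differs. C3 is itself a reacting atom: N2-C3 forms, N7-C6 forms, and a ring closes across the triple bond. The change sits directly on an atom that gains a bond: oxygen is bonded to C3 in one member, a methylene carbon in the other.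

Here is what one would expect from the structures alone. The forecaster reasoned that the sulfonyl group would pull density from the azide and lower its empty orbital. It reasoned that donation from the filled alkyne orbital into that empty orbital should then control the barrier. The forecaster judged that an ethyl group would be a weak donor, while a methoxy group on C3 would be a strong one through its oxygen lone pair. The forecaster concluded that the methoxy member would have the clearly lower barrier, by the amount that swapping a weak alkyl donor for a strong heteroatom donor should bring.

Energies now: unless something else is named, an energy here is an electronic energy at ωB97M-V/def2-TZVP on geometries from B3LYP-D3(BJ)/def2-SVP in the gas phase and a barrier is counted from the separated molecules. The blind forecast that the methoxy member would have the lower barrier holds: the barrier in electronic energy above the separated molecules at ωB97M-V/def2-TZVP//B3LYP-D3(BJ)/def2-SVP in the gas phase for the methoxy member, 14.9 kcal/mol, is lower than that for the ethyl member, 19.3 kcal/mol. The barrier in electronic energy above the separated molecules at ωB97M-V/def2-TZVP//B3LYP-D3(BJ)/def2-SVP in the gas phase of the methoxy member lies 4.4 kcal/mol below that of the ethyl member. The blind forecast of 5.0 kcal/mol for the gap by which the methoxy member would lie below the other, both barriers taken in electronic energy above the separated molecules at ωB97M-V/def2-TZVP//B3LYP-D3(BJ)/def2-SVP in the gas phase, came out 0.6 kcal/mol too large, which counts as a hit. Beside these stands a second pair of barriers: the barrier in electronic energy above the separated molecules at B3LYP-D3(BJ)/def2-SVP in the gas phase for the methoxy member, 7.3 kcal/mol, is lower than that for the ethyl member, 13.1 kcal/mol.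

Next, look inside each transition state, one bond at a time. The bond orders are of Wiberg's kind, in the IAO basis and the charges are IAO charges, at B3LYP-D3(BJ)/def2-SVP. The transition state is early in both members. The changed group stands on C3. The bond to ask about now is N2-C3. The share of its change in bond order that N2-C3 has made at the transition state of the methoxy member, 10%, is smaller than that at the transition state of the ethyl member, 18%. Then comes N7-C6, at the other carbon of the alkyne: the two members are about the same in the share of its change in bond order that N7-C6 has made and the charge on N7, all at the transition state. At the transition state of the methoxy member, N2-C3 is less advanced than N7-C6. Where does the step end once both bonds stand? The reaction energy in electronic energy between the separate, relaxed molecules of the two sides at ωB97M-V/def2-TZVP//B3LYP-D3(BJ)/def2-SVP in the gas phase for the ethyl member, -65.5 kcal/mol, is higher than that for the methoxy member, -69.3 kcal/mol.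

Now back to the reacting atoms, this time for their charges. Start with the carbon that holds the changed group: the charge on C3 at the transition state of the ethyl member, 0.01 e, is more negative than that at the transition state of the methoxy member, 0.20 e. For the nitrogen that bonds to it, the charge on N2 at the transition state of the ethyl member, -0.49 e, is more positive than that at the transition state of the methoxy member, -0.55 e. That leaves the carbon with the methyl group: the charge on C6 at the transition state of the methoxy member, -0.10 e, is more negative than that at the transition state of the ethyl member, -0.05 e. Does the charge on C6 go along with the barrier here?

In this pair the lower barrier in electronic energy above the separated molecules at ωB97M-V/def2-TZVP//B3LYP-D3(BJ)/def2-SVP in the gas phase goes with the more negative charge on C6 at the transition state.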